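Start with what the forecaster could see, and what it could not. It had this drawing in front of it, the same one you have now: `[nH]1c(n([C@H]2[C@@H]([C@@H]([C@@H](CO)O2)O)O)[c:9]([CH:5]=[CH2:3])cc1=O)=O.C[C:7](C)C>>C[C:7](C)([CH2:3][CH:5][c:9]1cc([nH]c(=O)n1[C@H]1[C@H](O)[C@@H]([C@H](O1)CO)O)=O)C`. It had the structures, the bonds that change and the question asked. It had no number from the calculation.

The change drawn is an addition of a carbon radical at the unsubstituted end of a vinyl arene.

Read the drawing with me. C3 is the methylene end of the vinyl group, C5 is the other vinyl carbon, and C9 is the ring carbon that carries it. C7 is the radical carbon of the tert-butyl radical. C3-C7 forms and C3-C5 turns into a single bond. The product carries its unpaired electron on C5.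

What would you forecast from that? The forecaster reasoned that the new radical at C5 would spread into the uracil ring. It concluded that the step should be clearly exothermic. The forecaster judged the tert-butyl radical to be strongly nucleophilic. It reasoned that the vinyl group was conjugated with the ring carbonyl. It expected charge transfer into the alkene to lower the barrier relative to a simple alkene. The forecaster concluded that these points should give an early transition state with a long forming bond.

And the height? The forecaster reasoned that the transition state should lie above the separated partners. It assumed that the partners would sit in a weakly bound pair held by dispersion and weak contacts. It reasoned that losing part of that binding would add to the barrier.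

Now to the calculation. Barriers start from the two partners' complex, in gas-phase electronic energy. The energies and structures are those of the neural network potential OrbMol v2.

How large is the barrier? The step has a 3.6 kcal/mol barrier. The blind forecast of 6.5 kcal/mol for the barrier was 2.9 kcal/mol too high. A single conformer and arrangement of the partners was followed, and a lower one is not ruled out.

What about the energy of the whole step? The computation yields a -30.1 kcal/mol reaction energy from start to end of the path.

Turn now to the geometry, and take the vinyl bond. The optimised structures have a C3-C5 length of 1.32 Å at the path's reactant end, C3-C5 at 1.35 Å at the saddle point and C3-C5 at 1.49 Å at the path's product end.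

How does the link to the ring look? Here you find C5-C9 measuring 1.47 Å at the reactant end, C5-C9 at 1.46 Å at the saddle and C5-C9 at 1.40 Å at the product end of the path.

And the new bond? The computed structures place C3-C7 at 1.55 Å at the path's product end and C3-C7 at 2.39 Å at the saddle point. The forecast of 2.32 Å for C3-C7 proved 0.07 Å too short. The potential approximates ωB97M-V/def2-TZVPD.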